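One bond has to be made and one has to be broken, and the drawing says which: `O=C(c1c[c:9]([O:6][CH2:4][CH:11]=[CH2:1])[cH:10][cH:3][cH:2]1)C(F)(F)F>>O=C(C1=C[C:9](=[O:6])[C@@H:10]([CH2:1][CH:11]=[CH2:4])[CH:3]=[CH:2]1)C(F)(F)F`. The new bond is C10-C1, and O6-C4 is lost.

As drawn, from left to right, this step is a Claisen-type [3,3]-sigmatropic rearrangement of an allyl vinyl or allyl aryl ether, sulfide or amine.

Walk along the left side of the drawing. O6 sits on the ring carbon C9 and carries an allyl chain through C4, with C11 and C1 as its double bond. C10 is a ring neighbour of C9 and carries a hydrogen. The six-membered ring also bears a ketone with a trifluoromethyl group. On the right side, the chain hangs from C10 by its other end, C1, and C10 keeps its hydrogen, so this ring carbon is now saturated.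

The drawing shows further changes. C9-O6 rises to a double bond, the ketone of the product. In the chain, C4-C11 rises to a double bond and C11-C1 drops to a single bond. In the ring, C10-C9 and C10-C3 drop to single bonds, and C3-C2 rises to a double bond.

The saddle point and the minima on both sides were optimised at B3LYP-D3(BJ)/def2-SVP. At that saddle point, six of the eight labelled atoms form a ring with a boat shape, and a bond that changes lies outside it. Every other level here is a single point on those geometries.

Anyone planning around a barrier has plain questions. How far does the barrier shift from level to level? How high is it at each one? And what is the reaction energy at each?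

What follows is electronic energy at B3LYP-D3(BJ)/def2-SVP in the gas phase, with each barrier counted from the reactant at its lowest located minimum, wherever nothing else is named.

Take the shifts one level at a time. For the first level, which keeps the basis set of the geometry's level, set against B3LYP-D3(BJ)/def2-SVP, PBE0-D3(BJ)/def2-SVP//B3LYP-D3(BJ)/def2-SVP raises the barrier, counted from the reactant at its lowest located minimum, by 3.9 kcal/mol; both barriers are in electronic energy in the gas phase. The next two levels share a functional and differ in basis set. With the first of them, set against B3LYP-D3(BJ)/def2-SVP, M06-2X/6-31G(d)//B3LYP-D3(BJ)/def2-SVP raises the barrier, counted from the reactant at its lowest located minimum, by 9.1 kcal/mol; both barriers are in electronic energy in the gas phase. With the second, set against B3LYP-D3(BJ)/def2-SVP, M06-2X/6-311+G(d,p)//B3LYP-D3(BJ)/def2-SVP raises the barrier, counted from the reactant at its lowest located minimum, by 7.0 kcal/mol; both barriers are in electronic energy in the gas phase. The final two levels share a basis set and differ in functional. On the one side, set against B3LYP-D3(BJ)/def2-SVP, ωB97X-D/def2-TZVP//B3LYP-D3(BJ)/def2-SVP raises the barrier, counted from the reactant at its lowest located minimum, by 6.7 kcal/mol; both barriers are in electronic energy in the gas phase. On the other, set against B3LYP-D3(BJ)/def2-SVP, ωB97M-V/def2-TZVP//B3LYP-D3(BJ)/def2-SVP raises the barrier, counted from the reactant at its lowest located minimum, by 7.0 kcal/mol; both barriers are in electronic energy in the gas phase.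

Now the barriers, in the same order. The list opens with a 38.8 kcal/mol barrier in electronic energy above the reactant at its lowest located minimum at B3LYP-D3(BJ)/def2-SVP in the gas phase. Next stands a 42.7 kcal/mol barrier in electronic energy above the reactant at its lowest located minimum at PBE0-D3(BJ)/def2-SVP//B3LYP-D3(BJ)/def2-SVP in the gas phase. The pair that shares a functional gives a 47.9 kcal/mol barrier in electronic energy above the reactant at its lowest located minimum at M06-2X/6-31G(d)//B3LYP-D3(BJ)/def2-SVP in the gas phase and a 45.8 kcal/mol barrier in electronic energy above the reactant at its lowest located minimum at M06-2X/6-311+G(d,p)//B3LYP-D3(BJ)/def2-SVP in the gas phase. The pair that shares a basis set gives a 45.5 kcal/mol barrier in electronic energy above the reactant at its lowest located minimum at ωB97X-D/def2-TZVP//B3LYP-D3(BJ)/def2-SVP in the gas phase and a 45.8 kcal/mol barrier in electronic energy above the reactant at its lowest located minimum at ωB97M-V/def2-TZVP//B3LYP-D3(BJ)/def2-SVP in the gas phase.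

That leaves the two ends of the path, the product set against the reactant. The step carries a 13.7 kcal/mol reaction energy in electronic energy between the reactant and the product, each at its lowest located minimum at B3LYP-D3(BJ)/def2-SVP in the gas phase. Next stands a 13.6 kcal/mol reaction energy in electronic energy between the reactant and the product, each at its lowest located minimum at PBE0-D3(BJ)/def2-SVP//B3LYP-D3(BJ)/def2-SVP in the gas phase. The pair that shares a functional gives a 15.1 kcal/mol reaction energy in electronic energy between the reactant and the product, each at its lowest located minimum at M06-2X/6-31G(d)//B3LYP-D3(BJ)/def2-SVP in the gas phase and a 13.6 kcal/mol reaction energy in electronic energy between the reactant and the product, each at its lowest located minimum at M06-2X/6-311+G(d,p)//B3LYP-D3(BJ)/def2-SVP in the gas phase. The pair that shares a basis set gives an 11.8 kcal/mol reaction energy in electronic energy between the reactant and the product, each at its lowest located minimum at ωB97X-D/def2-TZVP//B3LYP-D3(BJ)/def2-SVP in the gas phase and a 12.0 kcal/mol reaction energy in electronic energy between the reactant and the product, each at its lowest located minimum at ωB97M-V/def2-TZVP//B3LYP-D3(BJ)/def2-SVP in the gas phase.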